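A: The forecaster could see the structures, the bonds that change, the level, the medium and what was asked, but it could see no number of the calculation. The step as drawn is `C/[CH:4]=[CH:6]/[CH2:9][CH2:2]/[CH:5]=[CH:3]/c1ccccc1F>>C[C@@H:4]([CH:6]=[CH2:9])[C@H:3](c1ccccc1F)[CH:5]=[CH2:2]`.

B: What kind of step is it?

A: As drawn, from left to right, this step is a Cope rearrangement.

B: What can be read straight off the drawing?

A: In the reactant, six carbons run in a chain: C4, C6, C9, C2, C5, C3. C9-C2 breaks and C4-C3 forms. C6-C9 rises to a double bond, and C2-C5 rises to a double bond. C4-C6 drops to a single bond, and C5-C3 drops to a single bond. A methyl group stands on C4 and a fluorophenyl group on C3.

B: What did the forecaster make of the barrier?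

A: The forecaster reasoned that a boat arrangement of the six carbons would cost energy through repulsion between the central carbons of the two allylic halves. It expected the aryl group on C3 to stabilize the partly radical-like ends and to bring the barrier down. It expected only slight help from the methyl group on C4.

B: And the look of the transition state?

A: The forecaster argued that the reactant would give up the conjugation of its aryl-bearing double bond on the way to two isolated vinyl groups. That should make the step roughly thermoneutral to mildly uphill. The transition state should then be neither early nor late but central.

B: And the lengths of the two bonds?

A: The forecaster expected the boat to be somewhat looser than the other arrangement. It expected the aryl-bearing end to keep the forming C4-C3 bond a little longer than the breaking C9-C2 bond.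

B: Now the calculation. How high is the climb?

A: Unless something else is named, barriers are counted from the reactant at its lowest located minimum and given in electronic energy, in the gas phase, at B3LYP-D3(BJ)/def2-TZVP//B3LYP-D3(BJ)/def2-SVP. This step's numbers are for its boat transition state. The calculation arrives at a barrier of 38.0 kcal/mol at B3LYP-D3(BJ)/def2-TZVP//B3LYP-D3(BJ)/def2-SVP in the gas phase, in electronic energy, above the reactant at its lowest located minimum. The blind forecast of 39.0 kcal/mol for the barrier in electronic energy above the reactant at its lowest located minimum at B3LYP-D3(BJ)/def2-TZVP//B3LYP-D3(BJ)/def2-SVP in the gas phase turned out 1.0 kcal/mol too high, which counts as a hit.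

B: And between the two ends of the step?

A: There stands a reaction energy of 6.6 kcal/mol at B3LYP-D3(BJ)/def2-TZVP//B3LYP-D3(BJ)/def2-SVP in the gas phase, in electronic energy, between the reactant and the product, each at its lowest located minimum.

B: Take the new bond next.

A: The optimised structures have C4-C3 measuring 1.57 Å at the product end of the path and C4-C3 measuring 2.35 Å at the transition state. The forecast of 2.30 Å for C4-C3 turned out 0.05 Å too short, which counts as a hit.

B: And the bond that breaks?

A: Here the path offers C9-C2 measuring 1.55 Å at the reactant end of the path and C9-C2 measuring 2.42 Å at the transition state. The forecast of 2.20 Å for C9-C2 turned out 0.22 Å too short. The guess that C4-C3 would be a little longer than C9-C2 at the transition state did not hold.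

B: What do the two carbons of the new bond carry?

A: By bond order is meant the Wiberg bond order in the IAO basis, by charge the IAO charge, at B3LYP-D3(BJ)/def2-SVP. At one end the structures carry a charge of -0.13 e on C4 at the reactant end of the path and a charge of -0.10 e on C4 at the transition state. At the other end stand a charge of -0.15 e on C3 at the reactant end of the path and a charge of -0.15 e on C3 at the transition state.

B: How far has each bond come?

A: Among the bonds of the chain, the saddle point has a C6-C9 bond order of 1.55 and a C2-C5 bond order of 1.58. Beside them stand a C4-C6 bond order of 1.42 and a C5-C3 bond order of 1.36. The bond that forms and the bond that breaks show a C4-C3 bond order of 0.33 and a C9-C2 bond order of 0.27.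

B: In terms of progress?

A: C4-C3 has made 36% of its change in bond order, and C9-C2 has made 73% of its change in bond order. C9-C2 is further along than C4-C3 at the transition state, with a synchronicity of 0.66 at the transition state. Along the path the bonds change in one stage. On average the two forming and breaking bonds stand at 54% of their change in bond order at the transition state. The blind forecast that the transition state would be central holds: this is a central transition state. This step's barrier is better taken from ωB97M-V/def2-TZVP, which on the same geometries gives 46.9 kcal/mol.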